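Both sides of this step carry the same atoms and the same bonds, and one drawing serves for both: `O=c1c2sccc2c(-c2ccc(Cl)cc2)nn1CCCN1CCC(c2cc[cH:4][c:3]([NH:1][C:5]([CH3:2])=[O:6])c2)CC1`. OrbMol v2, a neural network potential, gave the structures and energies. Reading along the drawing, a thiophene ring is fused to a pyridazinone ring. That ring bears a chlorophenyl group on one carbon, and on its ring nitrogen a propyl chain that runs to the nitrogen of a piperidine ring. The carbon opposite that nitrogen holds a benzene ring, and at the position meta to the piperidine this benzene ring offers C3, with C4 as a ring neighbour. C3 is bonded to N1, and N1 also holds H1 and C5. C5 carries O6 and the methyl carbon C2. The motion is a rotation about the carbon-nitrogen bond of an N-aryl amide. On the carbon end of that axis sit O6 and the methyl group; on the nitrogen end sit H1 and the benzene ring, which brings the whole remaining framework along as a passenger.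

The drawing leaves several matters open. Which of C3 and H1 faces O6 at each end of the turn, and where do they pass on the way? Does C5-N1 stretch when the turn is half done, and do C5-O6 and C5-C2 answer? Does N1 keep its bonds in one plane? Does the benzene ring hold its place? How much energy does the passage cost, and do the two ends differ?

At the start C3 stands on the side of O6, and at the end H1 does. At the start the torsion angle O6-C5-N1-H1 is about -175°, at the saddle point 63°, at the end about -5°. At the start the dihedral angle O6-C5-N1-C3 is about -5°, at the saddle point -58°, at the end about -165°. At the saddle point C3 and H1 straddle the carbonyl plane and lean toward O6. C5-N1 reads 1.45 Å at the saddle point, against 1.37 Å at the start and 1.37 Å at the end. At the saddle point C5-O6 comes to 1.20 Å; it is 1.22 Å at the start and 1.22 Å at the end. At the saddle point C5-C2 comes to 1.50 Å; it is 1.51 Å at the start and 1.51 Å at the end. The angle sum at N1 reads about 330° at the saddle point, against 359° at the start and 357° at the end. A second saddle point, with the pyramid at nitrogen inverted, was not sought. A turn about N1-C3 comes with the motion, and the tilt about N1-C3, counted from flat, is about 40° at the start, about 65° at the saddle point and about 90° at the end.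

All is gas phase and electronic energy, with the starting form as the zero. The step has to cross a barrier of 16.3 kcal/mol. Only one starting conformer was followed. The step ends 1.2 kcal/mol above its start, which leaves a barrier of 15.1 kcal/mol for the way back. The potential's model is ωB97M-V/def2-TZVPD.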